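In `FC(F)[C:8]#[N+:9][S-:1].N#CC/[N:5]=[CH:3]/c1ccccc1>>N#CC[N:5]1[C:8](C(F)F)=[N:9][S:1][C@H:3]1c1ccccc1`, a difluoromethyl group sits on C8, a phenyl ring on C3 and a cyanomethyl group on N5. S1 carries the formal negative charge and N9 the formal positive one. Partner A is `FC(F)[C:8]#[N+:9][S-:1]`, which bears S1, C8 and N9, and partner B is `N#CC/[N:5]=[CH:3]/c1ccccc1`, which bears C3 and N5. The step drawn here, read from left to right, is a 1,3-dipolar cycloaddition of a nitrile sulfide to an imine.

Which bonds have to change? Two bonds form, C8-N5 and S1-C3. N5-C3 drops to a single bond, and C8-N9, drawn triple in partner A, is drawn double in the product. The product carries a five-membered ring.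

How long are the two new bonds at the transition state? The optimised structure has C8-N5 at 2.03 Å and S1-C3 at 2.94 Å at the transition state. The path ends with C8-N5 at 1.39 Å at the product end of the path and S1-C3 at 1.87 Å.

Bond orders are Wiberg bond orders in the IAO basis and charges are IAO charges, at B3LYP-D3(BJ)/def2-SVP. How far has each new bond come at this point? The bond order of C8-N5 at the transition state, 0.33, is larger than that of S1-C3, 0.17. C8-N5 has made 29% of its change in bond order at the transition state, and S1-C3 has made 16% of its change in bond order. The multiple bonds of the two partners show a C8-N9 bond order of 2.18 and an N5-C3 bond order of 1.63. Where on the path does this structure lie? The two forming bonds have made 23% of their change in bond order on average, and this is an early transition state.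

Which partner gives electrons? Partner B has given up 0.07 e of charge at the transition state, and partner A has taken up 0.07 e of charge at the transition state. At the nitrogen of the imine, N5 shows a charge of -0.30 e on N5 at the reactant end of the path, then a charge of -0.24 e on N5 at the transition state.

What does it cost to bend each partner into shape? Energies are given in enthalpy at ωB97X-D/def2-TZVP//B3LYP-D3(BJ)/def2-SVP in the gas phase, unless something else is named, and a barrier is counted from the complex of the two partners. For the bending itself, the electronic distortion energy of partner B at B3LYP-D3(BJ)/def2-SVP in the gas phase, 2.9 kcal/mol, is smaller than that of partner A, 13.6 kcal/mol. Once bent, the two partners meet with an electronic interaction energy of -23.1 kcal/mol between the two distorted partners at the transition state at B3LYP-D3(BJ)/def2-SVP in the gas phase.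

How high is the barrier, and where does the step end? The calculation puts the step at a barrier of 11.3 kcal/mol in enthalpy above the complex of the two partners at ωB97X-D/def2-TZVP//B3LYP-D3(BJ)/def2-SVP in the gas phase. The path closes with a reaction energy of -33.2 kcal/mol in enthalpy between the minima at the two ends of the path at ωB97X-D/def2-TZVP//B3LYP-D3(BJ)/def2-SVP in the gas phase.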